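In `COc1cccc([C:2]#[N+:6][CH-:1]/[C:7](C)=[N:8]/C)c1>>COc1cccc(-[c:2]2[n:8](C)[c:7](C)[cH:1][n:6]2)c1`, C2 carries an aryl ring with a methoxy group in the meta position, C7 and N8 each carry a methyl group, and C1 carries one hydrogen.

As drawn, from left to right, this step is a ring closure of a C-imidoyl nitrile ylide to an imidazole.

What is the molecule on the left? The reactant `C/[N:8]=[C:7](\C)[CH-:1][N+:6]#[C:2]c1cccc(OC)c1` is an open chain that runs from C2 through N6, C1 and C7 to N8. It carries two formal charges: plus on N6 and minus on C1. In this chain C2-N6 is drawn as a triple bond, C1-C7 as a single bond and C7-N8 as a double bond.

What is the molecule on the right? The product `COc1cccc(-c2ncc(C)n2C)c1` is an imidazole with no formal charges. Its new ring has five atoms, three of carbon and two of nitrogen. Each side of the step is one molecule, and the two molecules are isomers.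

Which bonds are new, and which are gone? C2-N8 forms, joining the two ends of the chain and closing the ring. It is the one new bond. No bond is lost: every pair of atoms joined on the left is still joined on the right.

Which bonds differ in order between the two drawings? With the ring written in alternating single and double bonds, C7-N8 drops to a single bond and C1-C7 rises to a double bond. C2-N6, triple on the left, is double on the right.

Throughout this class one molecule becomes another; geometries, harmonic frequencies and energies are all computed at B3LYP-D3(BJ)/def2-SVP in the gas phase; both reaction energies are differences between the reactant and the product, each at its lowest located minimum, product side less reactant side; each species counts as an ideal gas at 1 atm, 298.15 K.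

The electronic reaction energy of this step, -60.3 kcal/mol, becomes -54.7 kcal/mol in free energy: the correction amounts to +5.6 kcal/mol.

Zero-point energy and thermal enthalpy give +2.2 kcal/mol of the correction, the entropy term +3.4 kcal/mol.

Leaving the class aside and counting all 14,077 computed steps in which one molecule becomes another, none larger than 26 non-hydrogen atoms, the correction has a median of 0.0 kcal/mol, and four in five lie between -1.7 kcal/mol and +2.8 kcal/mol; so a step of no known class is estimated by its electronic reaction energy unchanged, with 2.8 kcal/mol as the margin.

Narrowed to this class (43 counted steps) the median correction is +4.9 kcal/mol and four in five fall between +4.0 kcal/mol and +5.7 kcal/mol; this step's own correction lies inside that range.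

The class's rule gives a further step's reaction energy in free energy as its electronic reaction energy plus 4.9 kcal/mol, give or take 0.9 kcal/mol (how far that range reaches from its median); what the margin covers is the correction's spread, not the error of a reaction energy.

Here the rule by the count of molecules leaves -60.3 kcal/mol as it stands, and the calculation gives -54.7 kcal/mol: a gap of 5.6 kcal/mol, outside that rule's margin of 2.8 kcal/mol.

The class's rule on this step: -60.3 kcal/mol plus 4.9 kcal/mol gives -55.4 kcal/mol, 0.7 kcal/mol from the computed -54.7 kcal/mol, inside the class's margin of 0.9 kcal/mol; here the class's rule comes nearer.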